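`N[C:1](=[CH2:2])/[CH:4]=[CH:9]\N`

The bonds change within a ring of four atoms at the saddle point: C1, C2, C9 and C4. The reactant `N[C:1](=[CH2:2])/[CH:4]=[CH:9]\N` is an open chain in which C1 bears an amino group and a terminal methylene carbon, C2. C1 is joined to C4, and C4 is joined to C9, which carries the second amino group. The product `N[C:1]1=[CH:4][CH:9](N)[CH2:2]1` holds the same atoms in a closed carbocycle. Reading the two structures side by side gives the list of changes. C9-C2 forms and links the two ends of the chain. C1-C2 drops to a single bond. C1-C4 rises to a double bond. C4-C9 drops to a single bond. Both amino groups stay on their carbon atoms, and no bond is broken outright.

The saddle point and the minima on both sides of it were optimised at B3LYP-D3(BJ)/def2-SVP in the gas phase; the other two levels are single points on these geometries. How high is the barrier of this ring closure at the level of the geometries? What do the two other functionals, each with its own basis set, give for the same climb? What is the energy of the product minimum against the reactant minimum at each level? By how much does the barrier move when the level is changed?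

A convention comes before any energy: the level is B3LYP-D3(BJ)/def2-SVP in the gas phase and the energies are given in electronic energy, unless something else is named; a barrier is counted from the minimum at the reactant end of the path. For the climb from the open chain to the four-membered arrangement, the calculation gives a barrier of 49.7 kcal/mol in electronic energy above the minimum at the reactant end of the path at B3LYP-D3(BJ)/def2-SVP in the gas phase. The first single-point level yields a barrier of 52.7 kcal/mol in electronic energy above the minimum at the reactant end of the path at M06-2X/def2-TZVP//B3LYP-D3(BJ)/def2-SVP in the gas phase. The second single-point level yields a barrier of 51.2 kcal/mol in electronic energy above the minimum at the reactant end of the path at ωB97M-V/def2-TZVP//B3LYP-D3(BJ)/def2-SVP in the gas phase.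

The reaction energies are taken in the same order of levels. At the level of the geometries the calculation gives a reaction energy of 14.9 kcal/mol in electronic energy between the minima at the two ends of the path at B3LYP-D3(BJ)/def2-SVP in the gas phase. Next comes a reaction energy of 13.0 kcal/mol in electronic energy between the minima at the two ends of the path at M06-2X/def2-TZVP//B3LYP-D3(BJ)/def2-SVP in the gas phase. The remaining level gives a reaction energy of 11.4 kcal/mol in electronic energy between the minima at the two ends of the path at ωB97M-V/def2-TZVP//B3LYP-D3(BJ)/def2-SVP in the gas phase.

The shifts against the level of the geometries come next. According to the calculation, going from B3LYP-D3(BJ)/def2-SVP to M06-2X/def2-TZVP//B3LYP-D3(BJ)/def2-SVP, in electronic energy in the gas phase, raises the barrier, counted from the minimum at the reactant end of the path, by 3.0 kcal/mol. Likewise, going from B3LYP-D3(BJ)/def2-SVP to ωB97M-V/def2-TZVP//B3LYP-D3(BJ)/def2-SVP, in electronic energy in the gas phase, raises the barrier, counted from the minimum at the reactant end of the path, by 1.5 kcal/mol.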